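Here is the step you asked about: `[Rh+2:6]<-1<-2<-3<-4([O:1]C(=[O:5])C(C)(C)C)(<-[n:2]5c(ncc(C(=O)OCC)c5O)-c5nccc[cH:3]5)<-[cH]5[cH]4[cH-]1[cH]3[cH]25>>[Rh+2:6]<-1<-2<-3<-45(<-[O:1]=C([OH:5])C(C)(C)C)(<-[cH]6[cH-]4[cH]1[cH]2[cH]36)<-[n:2]1c(O)c(C(OCC)=O)cnc1-c1nccc[c:3]51` You want to know how tall its barrier is, and the walk to the metal starts at the ethyl ester. That ester sits on a pyrimidine ring, and the neighbouring ring carbon carries a hydroxyl group and is bonded to N2. N2 is held by Rh6. The other carbon beside N2 carries a pyridine ring, joined through the pyridine carbon next to its ring nitrogen, and on the far side of that junction lies C3 with H3. At the start Rh6 holds cyclopentadienyl and pivalate. The drawing leaves it out, but at the start C3 is in contact with Rh6. The drawing shows a metalation of an aromatic carbon by rhodium, with the proton passed to a bound carboxylate. By the drawing, Rh6-C3 and H3-O5 form, and C3-H3 breaks. The neural network potential OrbMol v2 gave energies and geometries.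

The forecaster saw the kind of step, the drawing and a short note on the start, and no number. It reasoned that the metal was already busy, with N2 bound, the pivalate held through one oxygen and C3 leaning on Rh6, so the costly work of opening the chelate and bringing the carbon-hydrogen bond to the metal was already paid, and only a short proton shuttle to the free oxygen O5 remained. It judged that the bare cyclopentadienyl ring left the cationic metal electrophilic, that the electron-poor pyridine and the withdrawing pyrimidine made H3 fairly acidic, and that the strongly basic carboxylate helped further. Against this it weighed the hydroxyl beside N2, which crowded the pocket and might hold an attraction to the pivalate that would be lost along the path, and some strain in the ring closing at the metal, and it concluded that the barrier should still be modest. For the end of the step it set a strong metal-aryl bond and a neutral acid held through its carbonyl against the lost anionic oxygen donor, found these roughly balanced, and with the chelate's help looked for a step near thermoneutral and slightly downhill. At the saddle it pictured a concerted transfer, with the metal-carbon bond nearly formed, C3-H3 substantially stretched and the proton roughly midway, slightly nearer carbon.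

OrbMol v2 was fitted to ωB97M-V/def2-TZVPD; a small network trained at that level on like steps corrected its electronic energies. The system holds a single positive charge in all, with no counterion. The scale is gas-phase electronic energy, from the starting form. The calculation gives an activation barrier of 4.8 kcal/mol. One initial conformer underlies the barrier. The barrier starts from the form with one free carboxylate arm, not from the chelate. The guess for the barrier, 9.0 kcal/mol, was 4.2 kcal/mol too high. Electronic energies hold no zero-point energy, while a hydrogen moves in this step. Counted from the start, the final form is 17.1 kcal/mol lower. The forecast of -1.5 kcal/mol for the end minus the start turned out 15.6 kcal/mol too high. The final form sits behind a return barrier of 21.9 kcal/mol.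

Now the atoms themselves. In the starting form Rh6-C3 is 2.53 Å, at the top of the barrier 2.22 Å, in the final form 2.02 Å. On Rh6-C3 at the transition state the forecaster gave 2.20 Å, which is 0.02 Å too short. In the starting form C3-H3 is 1.09 Å, at the top of the barrier 1.27 Å. For C3-H3 in the transition structure the forecast came to 1.36 Å, 0.09 Å too long. H3-O5 goes from 1.41 Å at the top of the barrier to 0.98 Å in the final form. At the top of the barrier the angle C3-H3-O5 comes to 162°. Rh6-O1 is 2.02 Å in the starting form, 2.06 Å at the top of the barrier and 2.13 Å in the final form. Rh6-N2 stays at 2.09 Å throughout. At the top of the barrier the angle N2-Rh6-C3 is 77°, in the final form 79°. The angle O1-Rh6-C3 measures 101° at the top of the barrier.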